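The bonds to be made and changed are named by the atom labels in `C/[CH:9]=[CH:6]\N.[H]/[N:5]=[C:3](/C)N>>C[C:3]1(N)[NH:5][CH:9](C)[CH:6]1N`. A carbon-carbon bond forms, a carbon-nitrogen bond forms, a carbon-carbon double bond becomes a single bond and a carbon-nitrogen double bond becomes a single bond: this step and the other members of its class, steps that start from two molecules, taken from a public data set and computed anew, share this pattern of bonds. In the steps of one class the same bonds change and the same ones share an atom; the members have at most 10 non-hydrogen atoms. The enamine `C/[CH:9]=[CH:6]\N` has the double bond C6-C9, with an amino group and a hydrogen on C6 and a methyl group and a hydrogen on C9; the methyl and amino groups are drawn cis across that bond. The amidine `[H]/[N:5]=[C:3](/C)N` is acetamidine: C3 carries a methyl group and an amino group and is double-bonded to N5, which bears one hydrogen. C3-C6 forms, joining the amidine carbon to the amino-bearing carbon of the enamine. N5-C9 forms, joining the imine nitrogen to the methyl-bearing carbon of the enamine. C6-C9 drops to a single bond, and C3-N5 drops to a single bond. At the saddle point the reacting atoms form a ring of four atoms. New in the product `C[CH:9]1[NH:5][C:3](C)(N)[CH:6]1N` is a saturated four-membered ring, an azetidine: C3 bears a methyl group and an amino group, C6 an amino group and a hydrogen, C9 a methyl group and a hydrogen, and N5 a hydrogen. Geometries from B3LYP-D3(BJ)/def2-SVP; on them electronic energies in the gas phase, barriers from the separated molecules. 70.7 kcal/mol at B3LYP/def2-SVP, 62.9 kcal/mol at B3LYP-D3(BJ)/def2-SVP: this step's barrier moves by -7.8 kcal/mol between the two. Eight of ten of the 85 steps of its class computed alike show a move between -8.4 kcal/mol and -5.9 kcal/mol, with a median of -7.2 kcal/mol: this step lies inside that span. For a next step of this class computed alike, add the class's median to its barrier at B3LYP/def2-SVP and allow 1.3 kcal/mol either way for the barrier at B3LYP-D3(BJ)/def2-SVP: the sum lay that near in eight of ten or more of the steps counted. This step's own barriers, 70.7 kcal/mol at B3LYP/def2-SVP and 62.9 kcal/mol at B3LYP-D3(BJ)/def2-SVP, differ by 7.8 kcal/mol; adding the median gives 63.5 kcal/mol and leaves 0.6 kcal/mol: within the allowance. This step is one of the 85 steps counted.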